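`Fc1ccc([C:8]#[N+:9][O-:6])cc1.FC(F)(F)[C:3]#[CH:4]>>Fc1ccc(-[c:8]2[n:9][o:6][cH:4][c:3]2C(F)(F)F)cc1`

`Fc1ccc([C:8]#[N+:9][O-:6])cc1.C1CC1[C:3]#[CH:4]>>Fc1ccc(-[c:8]2[n:9][o:6][cH:4][c:3]2C2CC2)cc1`

The two reactions shown share their class: either one, taken from left to right as drawn, is a 1,3-dipolar cycloaddition of a nitrile oxide to an alkyne.

Both the trifluoromethyl member and the cyclopropyl member start from one and the same nitrile oxide: a fluorophenyl group is bonded to C8, C8 is triply bonded to N9, and N9 bears O6, with a formal positive charge on N9 and a formal negative charge on O6. Its partner on the left-hand side is in each case a terminal alkyne, in which C4 carries a hydrogen atom and is triply bonded to C3. On the right-hand side of each reaction stands a single molecule with a ring of five atoms, in the sequence C8, N9, O6, C4, C3, and the formal charges are gone. The ring closes through two new bonds, C8-C3 and O6-C4. No connection between labelled atoms is gone; the triple bonds C8-N9 and C3-C4 of the left-hand side appear as ring bonds on the right-hand side.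

One group is changed from member to member, the group on C3. In the trifluoromethyl member it is a carbon atom bearing three fluorine atoms; in the cyclopropyl member it is a three-membered carbon ring, bonded through one of its ring carbons. On the left-hand side this group sits directly on C3, an atom of the triple bond. On the right-hand side it sits on that same atom, which is now a ring atom bonded to C8 and C4.

For both members the reaction energy is taken between the separate, relaxed molecules of the two sides, right-hand side less left-hand side; structures are not part of the comparison: reactants and products are those of B3LYP-D3(BJ)/def2-SVP, and so are the harmonic frequencies; reaction energies are ranked with their signs, the more negative being the lower, and not ranked at 1.0 kcal/mol or less apart; only the kind of energy changes; level and medium stay B3LYP-D3(BJ)/def2-SVP and the gas phase; zero-point correction means adding, for each molecule, the energy that its harmonic vibrations keep at absolute zero.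

The trifluoromethyl member has a reaction energy of -86.0 kcal/mol in electronic energy, the cyclopropyl member one of -79.0 kcal/mol; the two differ by 7.0 kcal/mol, with the trifluoromethyl member the lower.

The trifluoromethyl member's reaction energy in the zero-point-corrected energy amounts to -81.3 kcal/mol, the cyclopropyl member's to -74.1 kcal/mol, so that the trifluoromethyl member lies 7.2 kcal/mol lower.

Subtracting the trifluoromethyl member's reaction energy from the cyclopropyl member's gives the energy of a formal exchange: the cyclopropyl member's reaction forwards, the trifluoromethyl member's backwards.

The shifts from electronic energy to the zero-point-corrected energy are +4.7 kcal/mol (the trifluoromethyl member) and +4.9 kcal/mol (the cyclopropyl member); the difference reads +7.0 kcal/mol in electronic energy and +7.2 kcal/mol in the zero-point-corrected energy and so changes by 0.2 kcal/mol.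

In this class, where 245 pairs of 172 reactions are counted, one reaction energy shifts by 4.8 kcal/mol and a pair's difference by 0.2 kcal/mol (median sizes); in eight pairs out of ten the difference changes by 0.4 kcal/mol at most; of 156 pairs with a lower member in electronic energy, that member is still the lower in the zero-point-corrected energy in 152, the other one in none, and the call is too close in 4; this pair was itself counted for the class.

For a pair of the class that was not counted, carry the difference in electronic energy over unchanged; eight times out of ten the difference in the zero-point-corrected energy lies within 0.4 kcal/mol of that; the ranking is kept in 152 of 156 ranked pairs; one reaction energy alone shifts by 4.8 kcal/mol in the median, at least double the 0.2 kcal/mol of a difference; what is measured is the change of the kind of energy, not the error of the harmonic treatment.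

Held against that rule, this pair's difference changes by 0.2 kcal/mol, within the rule's 0.4 kcal/mol; in electronic energy as in the zero-point-corrected energy, the lower reaction energy belongs to the trifluoromethyl member.

How often such an estimate holds was counted on some computed cases of the class; for further cases it may hold less often.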